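In `C[C:5]1=[CH:2][CH:3]=[C:7](c2cc(F)cc(F)c2)[CH2:6][S:9](=O)(=O)[CH2:10]1>>C[C:5](/[CH:2]=[CH:3]\[C:7](c1cc(F)cc(F)c1)=[CH2:6])=[CH2:10].O=[S:9]=O`, C6-S9 and C10-S9 break, C6-C7, C2-C3 and C5-C10 each rise to a double bond, and C3-C7 and C2-C5 each drop to a single bond. The step drawn here, read from left to right, is a cheletropic loss of sulfur dioxide from a 2,7-dihydrothiepine 1,1-dioxide to a hexa-1,3,5-triene whose middle double bond is cis along the chain. The left side is one molecule, built on a seven-membered ring of six carbons and one sulfur. S9 carries two oxygens, each on a double bond, and its two ring neighbours are the methylene carbons C6 and C10. From C6 the ring runs through C7, C3, C2 and C5 to C10, with double bonds drawn between C7 and C3 and between C2 and C5. C3 and C2 carry one hydrogen each. C5 and C7 carry none: a methyl group stands on C5, and a phenyl ring stands on C7, with a fluorine on each of its two meta positions. The two carbons on sulfur have different neighbours: C6 is attached to C7, the carbon with the fluorinated ring, and C10 to C5, the carbon with the methyl group. The right side is two separate molecules. One is sulfur dioxide, in which S9 has its two oxygens and no carbon partner. The other is an open chain of six carbons, running C10, C5, C2, C3, C7, C6, with no sulfur in it. Its double bonds alternate with its single bonds along the chain, and both of its ends, C10 and C6, are methylene groups. The geometries come from B3LYP-D3(BJ)/def2-SVP and stay the same at both levels; all energies are electronic energies in the gas phase; each reaction energy is taken between the separate, relaxed molecules of the two sides. This step's reaction energy is 22.1 kcal/mol at B3LYP-D3(BJ)/def2-SVP and 23.8 kcal/mol at B3LYP-D3(BJ)/def2-TZVP; that is a shift of +1.7 kcal/mol. Within the class, over 137 counted steps, the same change of level shifts the reaction energy by +3.2 kcal/mol in the median, by +1.7 kcal/mol to +3.9 kcal/mol in eight of ten; this step, one of those counted, lies at the lower end of that span. As to a further step of the class, add 3.2 kcal/mol to the value at B3LYP-D3(BJ)/def2-SVP, and the result estimates its reaction energy at B3LYP-D3(BJ)/def2-TZVP, allowing 1.5 kcal/mol (how far the span above reaches from its median); that margin is on the change of level alone. This step by the rule: 22.1 kcal/mol plus 3.2 kcal/mol comes to 25.3 kcal/mol, against 23.8 kcal/mol at B3LYP-D3(BJ)/def2-TZVP; 1.5 kcal/mol apart, inside the margin.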